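`C[C:9](=O)[NH2:7].C/[N:8]=[CH:6]\N`

How far is the barrier of this step corrected, and what margin do I keep on a further step like it?

Start with the ring in which the bonds change: at the saddle point the reacting atoms C6, C9, N7 and N8 make a ring of four atoms. The reaction as drawn is `C[C:9](=O)[NH2:7].C/[N:8]=[CH:6]\N>>C[N:8]([CH:6](N)[C:9](C)=O)[NH2:7]`. In this step, as in every member of its class, a carbon-carbon bond forms, a nitrogen-nitrogen bond forms, a carbon-nitrogen bond breaks and a carbon-nitrogen double bond becomes a single bond; the members are steps that start from two molecules, all from a public data set and recomputed here. The class takes in which changing bonds share an atom and leaves out all else in a structure; in size the members go up to 10 non-hydrogen atoms.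

Now look at each partner in turn. One molecule is acetamide, in which the carbonyl carbon C9 bears a methyl group and a doubly bonded oxygen and is joined to N7, an amino nitrogen with two hydrogens. The other is a formamidine, in which C6 bears one hydrogen and an amino group and is double-bonded to N8, and N8 bears a methyl group. Between the two molecules, C6-C9 forms from the two carbons and N7-N8 forms from the two nitrogens. C9-N7 breaks, and C6-N8 drops to a single bond. In the product C6 bears its hydrogen, its amino group, N8 and an acetyl group through C9, while N8 bears its methyl group, C6 and N7, now an amino group on nitrogen.

Both barriers count from the separated molecules, at B3LYP-D3(BJ)/def2-SVP in the gas phase, with geometries and harmonic frequencies of that level; in this class two molecules meet at the saddle point. No vibration is ever at rest; what all of them keep at absolute zero is the zero-point energy, and its change enters the barrier. A correction of +1.2 kcal/mol leads from this step's barrier of 87.0 kcal/mol in electronic energy to 88.2 kcal/mol with zero-point energy. 44 steps of the class are counted: their median correction is +0.7 kcal/mol, and four of five run from 0.0 kcal/mol to +1.3 kcal/mol; this step's correction lies inside that range. With only the electronic barrier of a further step in hand: add 0.7 kcal/mol, keep 0.7 kcal/mol as margin; at least four of five counted steps lay inside. Applied here the rule yields 87.7 kcal/mol, the calculation 88.2 kcal/mol; that leaves 0.5 kcal/mol, which is inside the margin.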